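`C=CC[N:7]=[N+:6]=[N-:1].Brc1ccc([C:4]#[CH:9])cc1`

The ring in which the bonds change has five atoms: N7, N6 and N1 of the azide, C4 and C9 of the alkyne. Take nothing on trust and start from the drawing itself: `C=CC[N:7]=[N+:6]=[N-:1].Brc1ccc([C:4]#[CH:9])cc1>>C=CC[n:7]1[n:6][n:1][c:4](-c2ccc(Br)cc2)[cH:9]1`. The step drawn here, read from left to right, is a 1,3-dipolar cycloaddition of an azide to an alkyne.

Check the atoms one by one. N7 is the azide nitrogen that carries the carbon chain, N6 is the central nitrogen with the formal positive charge, and N1 is the terminal nitrogen with the formal negative charge. C9 is the alkyne carbon that bears hydrogen, and C4 is the alkyne carbon that bears the bromophenyl ring. In the drawn product N7 is bonded to C9 and N1 is bonded to C4, so two bonds form: N7-C9 and N1-C4. N6 stays between N7 and N1, C4 stays bonded to C9, and the five atoms now close the ring. The alkene in the chain on N7 is drawn alike on both sides, and so is the bromine on its ring.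

A drawing holds no energies and no distances, and those are what a sceptic wants. But what does an energy mean in what comes next? Unless something else is named, an energy here is an electronic energy at B3LYP-D3(BJ)/def2-SVP in the gas phase and a barrier is counted from the complex of the two partners. And what is a bond order here? The charges are IAO charges and the bond orders are of Wiberg's kind, in the IAO basis.

How far apart do N7 and C9 stand, and N1 and C4, at the opening of the stretch where the bonds change? In the calculation, at 1% of the stretch of the path in which the bonds change, the electronic energy at B3LYP-D3(BJ)/def2-SVP in the gas phase is 13.6 kcal/mol above the complex of the two partners, with N7-C9 at 2.43 Å (bond order 0.08), N1-C4 at 2.61 Å (0.06).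

Where does the transition state lie on this path? The calculation finds that the transition state lies at 30% of the stretch of the path in which the bonds change. And how far have N7-C9 and N1-C4 come by then, measured as a change in bond order? As computed, the two forming bonds have made 21% of their change in bond order at the transition state, on average: by that measure (under 40% early, over 60% late) it is early; where it lies on the way, in per cent of the stretch, is another measure.

How high is the transition state, and does the number stand up at a second level? The calculation gives a barrier that comes to 19.6 kcal/mol above the complex of the two partners, in electronic energy at B3LYP-D3(BJ)/def2-SVP in the gas phase. Beside it stands a barrier that comes to 23.5 kcal/mol above the complex of the two partners, in electronic energy at ωB97M-V/def2-TZVP//B3LYP-D3(BJ)/def2-SVP in the gas phase.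

What do N7-C9 and N1-C4 look like further along, once the transition state lies behind? Along the computed path, at 75% of the stretch of the path in which the bonds change, the electronic energy at B3LYP-D3(BJ)/def2-SVP in the gas phase is 19.4 kcal/mol below the complex of the two partners, with N7-C9 at 1.63 Å (bond order 0.96), N1-C4 at 1.74 Å (0.91).

The point at 75% of that stretch is not the path's end: its energy stands 51.2 kcal/mol above the minimum at the product end of the path. The path has a -70.6 kcal/mol reaction energy between the minima at the two ends of the path, in electronic energy at B3LYP-D3(BJ)/def2-SVP in the gas phase.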